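Let us start with what the forecaster had on the board: the two structures, the bonds that change, the level, the medium and the question. It had no number from the calculation, neither an energy nor a length.

Here is the step as drawn: `C[S:6][O:9][C@H:7](C)[C:2]#[C:3]C(F)(F)F>>C[S@@:6](=[O:9])[C:3](C(F)(F)F)=[C:2]=[CH:7]C`.

As drawn, from left to right, this step is a [2,3]-sigmatropic rearrangement of a propargylic sulfenate to an allenyl sulfoxide.

We read the left side from the sulfur. S6 carries a methyl group and a single bond to O9, and O9 is joined to C7. C7 carries a methyl group and a hydrogen, and it is attached to C2 of the triple bond C3-C2. C3 bears the trifluoromethyl group. On the right, S6 is bonded to C3 and keeps O9, now through a sulfur-oxygen double bond. C3, C2 and C7 make up the allene, with C7 as its outer carbon. So C3-S6 forms and C7-O9 breaks in the same step, while C3-C2 drops to a double bond and C2-C7 rises to a double bond. At the transition state the reacting atoms S6, O9, C7, C2 and C3 form a ring of five atoms.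

The forecaster reasoned that the weak sulfur-oxygen single bond would give way to a much stronger sulfur-oxygen double bond. That exchange should make the step strongly downhill. A cyclic, charge-sparing transition state should help keep the barrier down. The forecaster argued that the trifluoromethyl group on C3 would draw electron density from that carbon and make it a better partner for the sulfur lone pair. It expected the same group to stabilise the partial negative charge on the alkyne fragment as the carbon-oxygen bond loosened. The methyl group on C7 would stabilise the partial positive character there as oxygen departed. The forecaster judged that both effects would lower the barrier relative to an unsubstituted case. The forecaster then guessed a figure for that barrier. Because the step should be strongly exothermic, the forecaster expected the transition state to lie on the reactant side. The carbon-oxygen bond at C7 would be stretched but still clearly bonding, and the new bond from sulfur to C3 would still be long. The forecaster concluded that the transition state would be early.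

Now we turn to the calculation. Before any height goes on the board we fix the convention: unless the sentence names something else, read every energy as electronic energy at ωB97M-V/def2-TZVP on geometries from B3LYP-D3(BJ)/def2-SVP in the gas phase and every barrier as measured from the minimum at the reactant end of the path.

We take the medium next.

At B3LYP-D3(BJ)/def2-SVP, in electronic energy, the SMD (solvation model based on density) continuum model of acetonitrile in place of the gas phase lowers the barrier, counted from the reactant at its lowest located minimum, by 1.6 kcal/mol.

For the other solvent on the board, at B3LYP-D3(BJ)/def2-SVP, in electronic energy, the SMD (solvation model based on density) continuum model of toluene in place of the gas phase moves the barrier, counted from the reactant at its lowest located minimum, by 0.6 kcal/mol: the two values count as about the same.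

Now for the climb itself, level by level.

The barrier in electronic energy above the minimum at the reactant end of the path in the gas phase, always with the saddle point and the minima on both sides as optimised at B3LYP-D3(BJ)/def2-SVP, comes to 17.3 kcal/mol at B3LYP-D3(BJ)/def2-SVP, 15.7 kcal/mol at B3LYP-D3(BJ)/6-31G(d), 20.0 kcal/mol at M06-2X/6-311+G(d,p), 18.9 kcal/mol at ωB97X-D/6-311+G(d,p) and 15.3 kcal/mol at ωB97M-V/def2-TZVP.

The blind forecast of 16.0 kcal/mol for the barrier in electronic energy above the minimum at the reactant end of the path at ωB97M-V/def2-TZVP//B3LYP-D3(BJ)/def2-SVP in the gas phase was 0.7 kcal/mol too high, which counts as a hit.

Past the transition state the path ends at the allenyl sulfoxide `CC=C=C([S@@](C)=O)C(F)(F)F`, with a reaction energy of -5.8 kcal/mol between the minima at the two ends of the path, in electronic energy at ωB97M-V/def2-TZVP//B3LYP-D3(BJ)/def2-SVP in the gas phase.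

Back to the geometry, and to the bond that forms. At the right of the board we write C3-S6 measuring 1.87 Å at the product end of the path. The optimised transition state has C3-S6 measuring 2.12 Å at the transition state.

The forecast of 2.50 Å for C3-S6 was 0.38 Å too long.

The bond that breaks starts with C7-O9 measuring 1.43 Å at the reactant end of the path. Next comes C7-O9 measuring 1.74 Å at the transition state.

The forecast of 1.90 Å for C7-O9 was 0.16 Å too long.

Lengths alone leave us short of a common scale, so we bring in bond orders and charges: the charges are IAO charges and the bond orders are of Wiberg's kind, in the IAO basis, at B3LYP-D3(BJ)/def2-SVP.

The computed structure carries a C3-S6 bond order of 0.52 at the transition state and a C7-O9 bond order of 0.58. Around the rest of the ring stand a C2-C7 bond order of 1.29, an O9-S6 bond order of 1.06 and a C3-C2 bond order of 2.20.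

The sulfur and oxygen pair begins with S6 with a charge of 0.32 e at the reactant end of the path and O9 with a charge of -0.50 e. On the saddle we then write S6 with a charge of 0.76 e at the transition state and O9 with a charge of -0.63 e.

Along the path the bonds change in one stage. C3-S6 has made 68% of its change in bond order at the transition state, and C7-O9 has made 39% of its change in bond order. C3-S6 is further along than C7-O9 at the transition state. The two forming and breaking bonds have made 53% of their change in bond order on average at the transition state, and beside that figure we note a synchronicity of 0.73 at the transition state.

And where does this structure stand on the path?

The blind forecast that the transition state would be early does not hold: the transition state is central.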